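`C=C/[CH:4]=[N+:6](/C)[O-:1].C/[CH:3]=[CH:8]/C=O>>C=C[C@H:4]1[N:6](C)[O:1][C@H:3](C)[C@H:8]1C=O`

`C=C/[CH:4]=[N+:6](/C)[O-:1].C/[CH:8]=[CH:3]/C>>C=C[C@H:4]1[N:6](C)[O:1][C@H:3](C)[C@H:8]1C`

The two reactions drawn here belong to one class: read from left to right, each is a 1,3-dipolar cycloaddition of a nitrone to an alkene.

The two drawings differ at a single position: the group on C8 is a formyl group in the formyl member and a methyl group in the methyl member. The nitrone is the same molecule in both reactions. Its double bond joins C4 and N6, N6 carries a formal positive charge, and O1, bonded to N6, carries a formal negative charge. N6 also bears a methyl group, and C4 bears a vinyl group. The alkene has its double bond between C3 and C8, and C3 bears a methyl group in both members. In the formyl member this partner is an aldehyde; in the methyl member it is a butene. In both reactions two bonds form, C4-C8 and O1-C3, and none breaks. C4-N6 drops to a single bond, and C8-C3 drops to a single bond. The varied group stands directly on C8, an atom of the new C4-C8 bond. Each product is a saturated ring of five atoms, running O1, N6, C4, C8, C3 and back to O1, and it keeps the vinyl group on C4, the methyl groups on N6 and C3, and the varied group on C8.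

The zero of both barriers is the separated molecules; at 1.0 kcal/mol or less a gap counts as too close to call; every barrier below is an electronic energy in the gas phase; the geometries come from B3LYP-D3(BJ)/def2-SVP for both levels.

The formyl member comes to a barrier of 9.0 kcal/mol at B3LYP-D3(BJ)/def2-SVP, the methyl member to one of 14.9 kcal/mol; the gap is 5.9 kcal/mol, and the lower barrier is the formyl member's.

The barriers at B3LYP-D3(BJ)/def2-TZVP are 14.7 kcal/mol for the formyl member and 20.7 kcal/mol for the methyl member: the formyl member has the lower barrier, by 6.0 kcal/mol.

The change from B3LYP-D3(BJ)/def2-SVP to B3LYP-D3(BJ)/def2-TZVP moves the formyl member's barrier by +5.7 kcal/mol and the methyl member's by +5.8 kcal/mol: the gap (the methyl member's barrier less the formyl member's) goes from +5.9 kcal/mol to +6.0 kcal/mol and so moves by 0.1 kcal/mol.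

For the 348 pairs counted in this class, which 443 reactions make up, the median size of a barrier's move is 5.6 kcal/mol, that of a gap's move 0.5 kcal/mol; 1.0 kcal/mol or less is the move of eight gaps in ten; where the gap is called at B3LYP-D3(BJ)/def2-SVP, in 252 pairs, the order holds at B3LYP-D3(BJ)/def2-TZVP in 223, turns in 2 and is too close to call in 27; this pair is among those counted.

Where a further pair of the class comes in, the estimate of the gap at B3LYP-D3(BJ)/def2-TZVP is the gap at B3LYP-D3(BJ)/def2-SVP, to within 1.0 kcal/mol in eight cases of ten; a single barrier is another matter: its median move, 5.6 kcal/mol, is at least twice the gap's, 0.5 kcal/mol; these numbers are on the change of level alone, not on how true either level is.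

Worked on this pair: a move of 0.1 kcal/mol, within the allowance of 1.0 kcal/mol; the formyl member has the lower barrier at B3LYP-D3(BJ)/def2-SVP and at B3LYP-D3(BJ)/def2-TZVP alike: the order holds.

How often such an estimate holds was counted on some computed cases of the class; for further cases it may hold less often.

Where a member can go endo or exo, its exo transition state is the one taken; the endo paths are not compared here.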